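In `COC[C@@]1(C)C[C@H:8]2[CH:9]=[CH:3][C@@H:6]1[C:2](=O)[O:1]2>>O=[C:2]=[O:1].COC[C@@]1(C)C[CH:8]=[CH:9][CH:3]=[CH:6]1`, the bridgehead C6 is bonded to a quaternary ring carbon that bears a methyl group and a methoxymethyl group, and the bridgehead C8 is bonded to a ring methylene. As drawn, from left to right, this step is a retro-Diels-Alder loss of carbon dioxide from the bicyclic adduct of a 2-pyrone and an alkene. The reactant contains a six-membered carbocycle with a double bond between C9 and C3, where C9 is bonded to C8 and C3 to C6. A lactone bridge spans the two bridgeheads: C6 carries the carbonyl carbon C2, and C2 is bonded to the ring oxygen O1, which is bonded to C8. Two bonds break, C6-C2 and C8-O1. The bridge departs as carbon dioxide, in which O1-C2 rises to a double bond. In the carbocycle, C3-C9 drops to a single bond, and C6-C3 and C9-C8 each rise to a double bond. The six-membered ring of the product contains a diene, and C8, C9, C3 and C6 each bear one hydrogen. Barriers from the reactant at its lowest located minimum, in electronic energy, in the gas phase, on geometries optimised at B3LYP-D3(BJ)/def2-SVP. +6.9 kcal/mol: by so much this step's barrier moves from B3LYP-D3(BJ)/def2-SVP, 31.4 kcal/mol, to ωB97M-V/def2-TZVP, 38.3 kcal/mol. Eight of ten of the 244 steps of its class computed alike show a move between +6.3 kcal/mol and +7.3 kcal/mol, with a median of +6.9 kcal/mol: this step lies inside that span. For a next step computed alike expect the barrier at ωB97M-V/def2-TZVP within 0.6 kcal/mol of its barrier at B3LYP-D3(BJ)/def2-SVP plus the class's median: it held in eight of ten or more of these steps. On this step itself the barrier at B3LYP-D3(BJ)/def2-SVP lies 6.9 kcal/mol from the one at ωB97M-V/def2-TZVP; the median added brings it to 38.3 kcal/mol, 0.0 kcal/mol away: within the allowance. The 244 steps counted do not include this step.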